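In `O=[N+]([O-])c1ccc([N:9]=[N+:3]=[N-:7])cc1.N#C/[CH:4]=[CH:5]\C#N>>N#C[C@H:4]1[N:9](c2ccc([N+](=O)[O-])cc2)[N:3]=[N:7][C@H:5]1C#N`, N9 is the azide nitrogen that carries the benzene ring, and a nitro group stands para to it on that ring. N3 is the central nitrogen of the azide chain, with a formal positive charge, and N7 is its terminal nitrogen, with a formal negative charge. In the other molecule, C4 and C5 are joined by the double bond, and each bears one cyano group and one hydrogen. Two bonds form, N9-C4 and N7-C5. C4-C5 drops to a single bond, and so does N9-N3. The product is a ring of five atoms: N9, N3, N7, C5 and C4.

The step drawn here, read from left to right, is a 1,3-dipolar cycloaddition of an azide to an alkene.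

At the saddle point the reacting atoms form a ring of five atoms. This saddle point and the minima on both sides were optimised at B3LYP-D3(BJ)/def2-SVP; ωB97X-D/def2-SVP and ωB97M-V/def2-TZVP are single points on those structures. How high is the saddle point above the separated molecules, and how far does that number differ from one level to another? What is the energy of the whole step at each level? Here the level is B3LYP-D3(BJ)/def2-SVP in the gas phase, energies are told in electronic energy and a barrier is measured from the separated molecules, save where something else is named.

The shifts come ahead of the barriers. Of the two single-point levels, the one that keeps the basis set of the geometry's own level is taken up first. From B3LYP-D3(BJ)/def2-SVP to ωB97X-D/def2-SVP//B3LYP-D3(BJ)/def2-SVP the barrier, counted from the separated molecules, rises by 3.3 kcal/mol; both barriers are in electronic energy in the gas phase. The other single-point level has a different functional and a different basis set. From B3LYP-D3(BJ)/def2-SVP to ωB97M-V/def2-TZVP//B3LYP-D3(BJ)/def2-SVP the barrier, counted from the separated molecules, rises by 4.6 kcal/mol; both barriers are in electronic energy in the gas phase.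

Now the barriers themselves, in the same order of levels, beginning with the geometry's own level. The calculation gives a 15.4 kcal/mol barrier above the separated molecules, in electronic energy at B3LYP-D3(BJ)/def2-SVP in the gas phase. Next comes an 18.7 kcal/mol barrier above the separated molecules, in electronic energy at ωB97X-D/def2-SVP//B3LYP-D3(BJ)/def2-SVP in the gas phase. The saddle point then stands at a 20.0 kcal/mol barrier above the separated molecules, in electronic energy at ωB97M-V/def2-TZVP//B3LYP-D3(BJ)/def2-SVP in the gas phase.

What remains is the energy of the whole step, from the azide and the alkene to the ring. The step carries a reaction energy of -14.4 kcal/mol between the separate, relaxed molecules of the two sides, in electronic energy at B3LYP-D3(BJ)/def2-SVP in the gas phase. The same minima yield a reaction energy of -21.8 kcal/mol between the separate, relaxed molecules of the two sides, in electronic energy at ωB97X-D/def2-SVP//B3LYP-D3(BJ)/def2-SVP in the gas phase. Last comes a reaction energy of -19.3 kcal/mol between the separate, relaxed molecules of the two sides, in electronic energy at ωB97M-V/def2-TZVP//B3LYP-D3(BJ)/def2-SVP in the gas phase.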